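On the ring of `C[Si](C)(C)O[C:4]1=[CH:5][CH:7]=[CH:1][CH2:3][S:6]1`, C4 bears a trimethylsilyloxy group and is bonded to S6, while C3, the other ring neighbour of sulfur, is a methylene carbon with two hydrogens. The ring runs from S6 through C4, C5, C7, C1 and C3 back to S6, with its double bonds at C5-C4 and C1-C7. The reaction as drawn is `C[Si](C)(C)O[C:4]1=[CH:5][CH:7]=[CH:1][CH2:3][S:6]1>>C[Si](C)(C)O[C:4](/[CH:5]=[CH:7]\[CH:1]=[CH2:3])=[S:6]`. As drawn, from left to right, this step is a six-electron ring opening of a 2H-thiopyran, in which the bond from sulfur to the saturated ring carbon breaks, to an open-chain thiocarbonyl compound with a cis middle double bond. The bond S6-C3 breaks. S6-C4 rises to a double bond, and C5-C4 drops to a single bond. C7-C5 rises to a double bond, C1-C7 drops to a single bond, and C3-C1 rises to a double bond. The new chain has a thiocarbonyl carbon at one end: C4 now bears a terminal sulfur S6, the trimethylsilyloxy group and C5. At the other end stands C3, now a methylene end with a double bond to C1. S6, bonded to two carbons in the ring, is now bonded to C4 alone.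

The geometries come from B3LYP-D3(BJ)/def2-SVP; the barriers, electronic energies in the gas phase, count from the reactant at its lowest located minimum. Between B3LYP/def2-SVP and B3LYP-D3(BJ)/def2-SVP this step's barrier moves by +0.2 kcal/mol: from 18.6 kcal/mol to 18.8 kcal/mol. The moves of 290 steps computed alike in its class have the median +0.1 kcal/mol; the middle eight tenths reach from -0.1 kcal/mol to +0.5 kcal/mol: this step lies inside that span. A small median move, +0.1 kcal/mol: the allowance is what to mind; the barrier at B3LYP-D3(BJ)/def2-SVP of a next step computed alike is estimated by its barrier at B3LYP/def2-SVP with the class's median added, give or take 0.4 kcal/mol: no fewer than eight of ten counted steps lay within the allowance. This step's own barriers, 18.6 kcal/mol at B3LYP/def2-SVP and 18.8 kcal/mol at B3LYP-D3(BJ)/def2-SVP, differ by 0.2 kcal/mol; the sum with the median, 18.7 kcal/mol, is 0.1 kcal/mol off, within the allowance. The 290 steps counted include this step. B3LYP-D3(BJ)/def2-SVP puts this step's barrier too low: on the same geometries ωB97M-V/def2-TZVP gives 26.4 kcal/mol.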